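Notes to self on this step. All the forecaster had were the structures, the list of bonds that change, the level, the medium and the question; every number of the calculation stayed hidden from it. Here is the step as drawn: `CO[C@@:1]1(C(C)C)[CH:9]=[CH:5][C:7]1=O>>CO/[C:1](C(C)C)=[CH:9]\[CH:5]=[C:7]=O`.

The step drawn here, read from left to right, is an electrocyclic ring opening of a cyclobutenone to a vinylketene.

Left side first. The reactant holds a four-membered ring with a ketone in it. C1 is quaternary: it carries the methoxy group and the isopropyl group, and it is bonded to the carbonyl carbon C7 and to C9. C9 and C5 are the two ring carbons that bear hydrogen, joined by the ring double bond, and C5 closes the ring onto C7. On the right side the ring is gone. The chain is open, C7 is the middle carbon of a ketene, and C1 stands in a new alkene. Bond by bond: C7-C1 breaks. C5-C9 drops to a single bond. C9-C1 rises to a double bond, and C7-C5 rises to a double bond as well.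

The forecaster pictured the pi system of the ring rearranging as the sigma bond stretched. The forecaster reasoned that the two groups on C1 would have to rotate as the bond went. It inferred from the product alkene that the methoxy group would rotate inward and the isopropyl group outward. A lone-pair donor like methoxy should prefer the outward direction, the forecaster argued. Pushed inward, it would lose that stabilisation and would come into contact with the ketene fragment. The forecaster judged this to be the disfavoured direction of rotation. It expected a barrier above that of a cyclobutenone with an outward-rotating donor. The carbonyl at C7, the opening of the ring and the new conjugated ketene should work against that. At the transition state the forecaster pictured a stretched bond in a ring still recognisable. It concluded with one figure for the barrier, one figure for C7-C1 and a central transition state.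

Now the calculation. The level is ωB97M-V/def2-TZVP//B3LYP-D3(BJ)/def2-SVP in the gas phase and the energies are given in free energy (low modes after Grimme, 1 M), unless something else is named; a barrier is counted from the reactant at its lowest located minimum. The path has a single stage. The transition state has a single imaginary frequency of 696i cm-1.

How high is the climb? On the geometries optimised at B3LYP-D3(BJ)/def2-SVP, the saddle point's and those of the minima on both sides, the barrier in free energy (low modes after Grimme, 1 M) above the reactant at its lowest located minimum in the gas phase comes to 30.1 kcal/mol at B3LYP-D3(BJ)/def2-SVP, 33.3 kcal/mol at M06-2X/def2-TZVP, 34.6 kcal/mol at ωB97X-D/6-311+G(d,p), 34.0 kcal/mol at ωB97X-D/def2-TZVP and 34.5 kcal/mol at ωB97M-V/def2-TZVP. The blind forecast of 31.0 kcal/mol for the barrier in free energy (low modes after Grimme, 1 M) above the reactant at its lowest located minimum at ωB97M-V/def2-TZVP//B3LYP-D3(BJ)/def2-SVP in the gas phase lies 3.5 kcal/mol under the calculated value.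

For the whole step the calculation arrives at a reaction energy in free energy (low modes after Grimme, 1 M) between the separate, relaxed molecules of the two sides at ωB97M-V/def2-TZVP//B3LYP-D3(BJ)/def2-SVP in the gas phase that comes to -5.9 kcal/mol.

Next, a surrounding medium. Going from the gas phase to the SMD (solvation model based on density) continuum model of acetonitrile at B3LYP-D3(BJ)/def2-SVP, in electronic energy, moves the barrier, counted from the reactant at its lowest located minimum, by 0.9 kcal/mol, which counts as about the same. Likewise, going from the gas phase to the SMD (solvation model based on density) continuum model of toluene at B3LYP-D3(BJ)/def2-SVP, in electronic energy, moves the barrier, counted from the reactant at its lowest located minimum, by 0.5 kcal/mol, which counts as about the same.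

Back to the structures, and to the bond that breaks. How far has it stretched? The optimised reactant has C7-C1 measuring 1.59 Å at the reactant end of the path. The transition state has C7-C1 measuring 2.11 Å at the transition state. The forecast of 2.10 Å for C7-C1 is 0.01 Å shorter than the calculated value and counts as a hit.

Now the electrons. The bond orders are of Wiberg's kind, in the IAO basis and the charges are IAO charges, at B3LYP-D3(BJ)/def2-SVP. For the carbonyl carbon of the breaking bond the calculation has C7 with a charge of 0.34 e at the reactant end of the path and C7 with a charge of 0.35 e at the transition state. Its partner on the other end comes with C1 with a charge of 0.17 e at the reactant end of the path and C1 with a charge of 0.15 e at the transition state.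

What do the four changing bonds look like at the transition state? The two bonds around C7 show C7-C1 with a bond order of 0.40 and C7-C5 with a bond order of 1.35. The pair around C9 shows C9-C1 with a bond order of 1.26 and C5-C9 with a bond order of 1.41. C7-C1 stands at 58% of its change in bond order. The blind forecast that the transition state would be central holds: the saddle point is central.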